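Given `[CH:7]#[C:1]C` and `[OH:3][S:9]C1CCC1`, how high is the barrier for putting sulfur on each carbon of the triple bond, and what sets the two transition states apart?

The answer begins with the structures. The alkyne has a terminal carbon, C7, carrying one hydrogen, and an internal carbon, C1, carrying the methyl group. Its partner has a four-membered carbon ring with a sulfur on one ring carbon, and that sulfur bears a hydroxyl group. S9 can bond to either alkyne carbon, while H3 leaves O3 for the other one. This gives a fork of two paths, each a single step, named here by the new bond to sulfur.

The C1-S9 path is drawn as `C[C:1]#[CH:7].C1CC([S:9][OH:3])C1>>C[C:1](=[CH2:7])[S@:9](C1CCC1)=[O:3]`. C1-S9 and C7-H3 form and O3-H3 breaks, giving `[CH2:7]=[C:1](C)[S@@:9](=[O:3])C1CCC1`, in which sulfur and the methyl group share C1 and C7 ends as a terminal methylene. The C7-S9 path is drawn as `C[C:1]#[CH:7].C1CC([S:9][OH:3])C1>>C/[CH:1]=[CH:7]/[S@@:9](C1CCC1)=[O:3]`. C7-S9 and C1-H3 form and O3-H3 breaks, giving `C/[CH:1]=[CH:7]/[S@:9](=[O:3])C1CCC1`, in which sulfur stands on C7 and the methyl group on C1, on opposite sides of the double bond as drawn. In both products O3 stays on S9 as the oxygen of a sulfoxide, with O3-S9 going from single to double as drawn, and C1-C7, drawn triple in the alkyne, is drawn double. The two carbons simply swap roles. Three questions are open. How far have the new bonds come at each transition state? How high is each barrier? Where do the two transition states differ?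

For the first question, the bond orders are of Wiberg's kind, in the IAO basis and the charges are IAO charges, at B3LYP-D3(BJ)/def2-SVP. C1-S9 has covered 43% of the way to its product bond order at the transition state of the sulfur at more substituted carbon path, and C7-H3 has covered 38% of the way to its product bond order. The hydrogen in transit has two bonds to watch, and O3-H3 and C7-H3 are about equally far along at the transition state of the sulfur at more substituted carbon path. Turning to the other transition state, C7-S9 has covered 45% of the way to its product bond order at the transition state of the sulfur at less substituted carbon path, and C1-H3 has covered 36% of the way to its product bond order. Its hydrogen has the same two kinds of bond to watch, and O3-H3 and C1-H3 are about equally far along at the transition state of the sulfur at less substituted carbon path. As for the position on each path, the transition state is early in both paths.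

The barriers come next, and the level is ωB97M-V/def2-TZVP//B3LYP-D3(BJ)/def2-SVP in the gas phase, the energies are given in electronic energy and a barrier is counted from the separated molecules, unless something else is named. For the pair of paths, from the sulfur at more substituted carbon path to the sulfur at less substituted carbon path the barrier in electronic energy above the separated molecules at ωB97M-V/def2-TZVP//B3LYP-D3(BJ)/def2-SVP in the gas phase goes up by 3.4 kcal/mol, from 13.6 kcal/mol to 17.0 kcal/mol. The sulfur at more substituted carbon path is favoured over the sulfur at less substituted carbon path, of the paths computed.

What, then, do the two saddle points share, and where do they part? The two paths are about the same in the share of its change in bond order that O3-H3 has made, the charge on O3 and the charge on H3, all at the transition state. The two carbons of the former triple bond are the place to look. The calculation places -0.36 e on C7 at the transition state of the sulfur at more substituted carbon path and 0.00 e on C1. The other saddle point has -0.16 e on C1 at the transition state of the sulfur at less substituted carbon path and -0.22 e on C7. At sulfur, the charge on S9 at the transition state of the sulfur at less substituted carbon path, 0.61 e, is more positive than that at the transition state of the sulfur at more substituted carbon path, 0.58 e.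

How do the two products compare in energy? The reaction energy in electronic energy between the separate, relaxed molecules of the two sides at ωB97M-V/def2-TZVP//B3LYP-D3(BJ)/def2-SVP in the gas phase on the sulfur at more substituted carbon path, -30.9 kcal/mol, and that on the sulfur at less substituted carbon path, -30.4 kcal/mol, are about the same. The closing comparison is the pair of barriers from the level of the geometries, where the barrier in electronic energy above the separated molecules at B3LYP-D3(BJ)/def2-SVP in the gas phase on the sulfur at less substituted carbon path, 11.2 kcal/mol, is higher than that on the sulfur at more substituted carbon path, 7.6 kcal/mol.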